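In `[H]/N=[C:7](\[CH:1]=[O:4])[C:8](N)=O>>N=[C:7]=[CH:1][O:4][C:8](N)=O`, C8-O4 forms. C8-C7 breaks. The class of this step gathers steps that start from one molecule, drawn from two public data sets and recomputed at one level, in each of which, as here, a carbon-oxygen bond forms, a carbon-carbon bond breaks, a carbon-carbon single bond becomes a double bond and a carbon-oxygen double bond becomes a single bond. The class takes in which changing bonds share an atom and leaves out all else in a structure; in size the members go up to 10 non-hydrogen atoms.

The reactant is a neutral open-chain molecule with three carbons, C1, C7 and C8. C7 is the middle carbon. It carries a double bond to an imine nitrogen that bears one hydrogen, and it has single bonds to the other two carbons. One of these is C1, an aldehyde carbon with one hydrogen and a double bond to O4. The other is C8, the carbon of a primary amide, which bears an amino group and a double bond to its own oxygen. The molecule is thus an imine with an aldehyde group and an amide group on the same carbon. O4, C1, C7 and C8 run in a chain in the reactant, and the new bond joins the two ends of that chain. At the saddle point, C8, C7, C1 and O4 form a ring of four atoms. C7-C1 rises to a double bond, and C1-O4 drops to a single bond. In the product, C7 stands between two double bonds, one to C1 and one to nitrogen, which makes a ketenimine. O4 is now a single-bonded oxygen between C1 and C8, which makes C8 the carbon of a carbamate.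

In this class one molecule passes through the saddle point; level, geometries and harmonic frequencies: B3LYP-D3(BJ)/def2-SVP; an ideal gas, 298.15 K, 1 atm; barriers count from the minimum at the reactant end of the path. Three terms lead from the electronic barrier to the free energy of activation: zero-point energy, thermal enthalpy, and minus the temperature times the entropy, each as a change. A correction of -1.7 kcal/mol leads from this step's barrier of 74.5 kcal/mol in electronic energy to 72.8 kcal/mol in free energy. Over 244 counted steps of the class: a median correction of -1.8 kcal/mol, -3.2 kcal/mol to -0.4 kcal/mol for four in five; this step's correction lies inside that range. To estimate a further step of this class, take 1.8 kcal/mol off its electronic barrier and expect to be within 1.4 kcal/mol, as for at least four in five counted steps. Checked on this step itself: 72.7 kcal/mol from the rule, 72.8 kcal/mol from the calculation, a distance of 0.1 kcal/mol, inside the margin.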